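`CC(=O)OC[C:3]1=[C:5](C(F)(F)F)[O:1][C:10](=[O:2])[C:9]1=[O:7]`

On the ring of the reactant, C5 carries a trifluoromethyl group, and its neighbour C3 carries a methylene group that bears an acetate ester through oxygen, while C9 and C10 each carry a doubly bonded oxygen, O7 and O2. The reaction as drawn is `CC(=O)OC[C:3]1=[C:5](C(F)(F)F)[O:1][C:10](=[O:2])[C:9]1=[O:7]>>CC(=O)OC[C:3]([C:5](C(F)(F)F)=[O:1])=[C:9]=[O:7].[C-:10]#[O+:2]`. As drawn, from left to right, this step is a loss of carbon monoxide from a furan-2,3-dione to an alpha-oxoketene.

The reactant is a five-membered ring of four carbons and one oxygen. Going round it, the atoms are C3, C5, O1, C10 and C9. C3 and C5 share the one carbon-carbon double bond of the ring. O1 is joined to C5 and to C10, so C10, with its double bond to O2, is the carbonyl carbon of a cyclic ester. C9, with its double bond to O7, is a ketone carbon standing between C10 and C3. The two carbonyl carbons are neighbours, and no hydrogen sits on any ring atom.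

Two bonds break: O1-C10 and C10-C9. These are the two ring bonds that hold C10, so C10 and O2 leave as carbon monoxide, in which C10-O2 rises to a triple bond. The other product is open-chain. In it, O1-C5 rises to a double bond, and C5 is now a ketone carbon bearing the trifluoromethyl group. C3-C5 drops to a single bond. C9-C3 rises to a double bond, and C3, C9 and O7 now form the ketene unit, with C3 still bearing its methylene group and ester.

Gas phase, electronic energies, barriers from the reactant at its lowest located minimum; the geometries come from B3LYP-D3(BJ)/def2-SVP. -3.8 kcal/mol: by so much this step's barrier moves from B3LYP-D3(BJ)/def2-SVP, 26.8 kcal/mol, to B3LYP-D3(BJ)/def2-TZVP, 23.0 kcal/mol. The 219 steps of its class computed alike show -3.4 kcal/mol in the median for that change, eight of ten between -4.3 kcal/mol and -2.9 kcal/mol: this step lies inside that span. Add the class's median to a barrier at B3LYP-D3(BJ)/def2-SVP: in eight of ten or more of these steps the sum lay within 0.9 kcal/mol of the barrier at B3LYP-D3(BJ)/def2-TZVP; on a next step of the class allow for as much. Tried on this step: 23.4 kcal/mol expected, 23.0 kcal/mol found at B3LYP-D3(BJ)/def2-TZVP: off by 0.4 kcal/mol, inside the allowance.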